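Read this reaction with me, and start with what sits on the reacting atoms: `CC(=O)/[CH:7]=[CH:9]/[CH:3]=[CH:1]\[CH:6]=[CH2:5]>>CC(=O)[C@H:7]1[CH2:5][CH:6]=[CH:1][CH:3]=[CH:9]1`. You see a chain with two different ends: C7 carries an acetyl group and one hydrogen, and C5 is a plain methylene end. As drawn, from left to right, this step is a 6 pi electrocyclic ring closure.

What is the molecule on the left? It is a ketone, with its acetyl group on an open chain of six labelled carbons, running C7, C9, C3, C1, C6, C5, and along that chain double and single bonds alternate. The double bonds are C9-C7, C1-C3 and C5-C6; the single bonds between them are C3-C9 and C6-C1. C9, C3, C1 and C6 each bear one hydrogen and nothing else. How are the double bonds drawn? You find C1-C3 drawn cis, with C9 and C6 on the same side of it, and C9-C7 drawn trans, with the acetyl group opposite C3.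

Which bonds change? The two ends of the chain join: C5-C7 is the new bond, and it closes the ring. C9-C7 drops to a single bond, C1-C3 drops to a single bond and C5-C6 drops to a single bond. C6-C1 rises to a double bond, and C3-C9 rises to a double bond.

What do you have on the right? A six-membered carbon ring, a cyclohexadiene, with its two double bonds joined through C1-C3. C7 is a ring carbon bearing one hydrogen and the acetyl group, a new stereocentre as drawn, and C5 is a ring methylene.

Barriers from the reactant at its lowest located minimum, in electronic energy, in the gas phase, on geometries optimised at B3LYP-D3(BJ)/def2-SVP. 29.5 kcal/mol at B3LYP-D3(BJ)/def2-SVP, 29.6 kcal/mol at B3LYP-D3(BJ)/def2-TZVP: this step's barrier moves by +0.1 kcal/mol between the two. Among the 171 steps of its class computed alike the median move is +0.6 kcal/mol; between +0.1 kcal/mol and +1.0 kcal/mol lie eight of ten: this step lies at the lower edge of that span. What to allow for on a next step of this class computed alike: 0.5 kcal/mol around the barrier at B3LYP-D3(BJ)/def2-SVP with the class's median added, as in eight of ten or more of these steps. For this step too the sum came within the allowance: 30.1 kcal/mol, 0.5 kcal/mol from its barrier at B3LYP-D3(BJ)/def2-TZVP.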